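As drawn in `C[C@@H:4]1[N:5]=[N:1][CH2:2][CH:8]=[C:6]1c1ccoc1>>C/[CH:4]=[C:6](\c1ccoc1)[CH:8]=[CH2:2].[N:5]#[N:1]`, a methyl group and a hydrogen sit on C4, the stereocentre bonded to N5 and to C6. C6 carries a furan ring, attached through a carbon that is not bonded to the furan oxygen. C2, bonded to N1, is a methylene carbon with no substituent, and C8, between C2 and C6, bears a hydrogen. The reactant is a six-membered ring with two adjacent nitrogen atoms joined by a double bond and one carbon-carbon double bond elsewhere in the ring. In the reaction two bonds break, C4-N5 and C2-N1, and the ring opens to release dinitrogen, with N1 and N5 now joined by a triple bond. The C6-C8 bond drops to a single bond, while C4-C6 and C8-C2 each rise to a double bond. The product is an open-chain diene in which C2 is a terminal methylene end and C4 bears its methyl group on a new stereogenic double bond, drawn with the methyl group and the furan ring on the same side.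

Of this reaction's class 48 reactions are computed by us and summarised on a card (the numbers of one class's reactions, counted together); each is, as drawn, a retro-Diels-Alder loss of dinitrogen from a 3,6-dihydropyridazine to a diene; these reactions all start from a 3,6-dihydropyridazine with groups beside nitrogen and on the double bond; for each the path counted is the one that forms the new stereogenic double bond in the (Z) form. Measured from the minimum at the reactant end of the path, every barrier here is an electronic energy at ωB97M-V/def2-TZVP//B3LYP-D3(BJ)/def2-SVP in the gas phase. 14.0 kcal/mol is the card's median barrier, and 11.0 kcal/mol to 16.7 kcal/mol holds eight of ten of its barriers. With each member left out in turn, the median of the others misses its barrier by 2.1 kcal/mol on the mean and comes within two kcal/mol for 40% of them. Estimated from the other members alone, this reaction's barrier is 14.0 kcal/mol. This reaction's own calculation finds a barrier of 11.8 kcal/mol. Among the card's barriers this one lies inside the span that holds eight of ten. 2.2 kcal/mol too high: so the estimate came out, a miss about as large as the card's mean error of 2.1 kcal/mol. Of the two breaking bonds the card counts, in each reaction, the shorter and the longer; at the saddle point, the shorter breaking bond (C2-N1 here): between 1.71 Å and 1.84 Å in eight of ten of the card's reactions, 1.80 Å by the card's estimate, 1.80 Å in the calculation; the longer breaking bond (C4-N5 here): between 1.85 Å and 1.97 Å in eight of ten of the card's reactions, 1.88 Å by the card's estimate, 1.86 Å in the calculation.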